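I start with what is drawn. The 2-furyl member is `CS(=O)(=O)[C:2]([CH:6]=[CH2:8])=[CH2:7].c1coc(C[CH:1]=[O:4])c1>>CS(=O)(=O)[C:2]1=[CH:6][CH2:8][O:4][C@H:1](Cc2ccco2)[CH2:7]1`. The diene `[CH2:8]=[CH:6][C:2](=[CH2:7])S(C)(=O)=O` carries a methylsulfonyl group on C2, and C2 is bonded to both C6 and C7. C7 and C8 are the two ends of the diene. The aldehyde `[O:4]=[CH:1]Cc1ccco1` offers C1 and O4, the two atoms of its carbonyl. I name the changes before any number. Two bonds form: C7-C1 and C8-O4. C1-O4 drops to a single bond. C2-C6 rises to a double bond, while C7-C2 and C6-C8 drop to single bonds. The product `CS(=O)(=O)C1=CCO[C@H](Cc2ccco2)C1` has a six-membered ring.

Now the one change. The other member uses the aldehyde `[O:4]=[CH:1]CF`. The diene stays as it is. The methylene attached to C1 bears a fluorine in place of the 2-furyl group. The varied group therefore sits one atom away from C1, an atom that gains a bond.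

Next comes the forecaster's line of thought. The forecaster reasoned that fluorine would pull electron density away from C1 through the bonds. The forecaster expected this to make the carbonyl a better acceptor toward C7. A 2-furyl group should pull only weakly, and the forecaster reasoned that contact between its ring and the diene would make up part of that lack. The forecaster expected the fluoro member to have the lower barrier, and it guessed a figure for the gap.

What follows is electronic energy at ωB97M-V/def2-TZVP on geometries from B3LYP-D3(BJ)/def2-SVP in the gas phase, with each barrier counted from the separated molecules, wherever nothing else is named. The blind forecast that the fluoro member would have the lower barrier does not hold: the barrier in electronic energy above the separated molecules at ωB97M-V/def2-TZVP//B3LYP-D3(BJ)/def2-SVP in the gas phase for the fluoro member, 23.4 kcal/mol, is higher than that for the 2-furyl member, 21.8 kcal/mol. On the size of the gap, the blind forecast of 1.5 kcal/mol for the gap by which the fluoro member would lie below the other, both barriers taken in electronic energy above the separated molecules at ωB97M-V/def2-TZVP//B3LYP-D3(BJ)/def2-SVP in the gas phase, came out 3.1 kcal/mol too large. I commit to one figure for the pair: the barrier in electronic energy above the separated molecules at ωB97M-V/def2-TZVP//B3LYP-D3(BJ)/def2-SVP in the gas phase of the fluoro member lies 1.6 kcal/mol above that of the 2-furyl member.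

Now I turn to each transition state. Bond orders are Wiberg bond orders in the IAO basis and charges are IAO charges, at B3LYP-D3(BJ)/def2-SVP. C1 stands beside the change. I start there. The calculation finds a charge of 0.18 e on C1 at the transition state of the 2-furyl member, beside a charge of 0.16 e on C1 at the transition state of the fluoro member. Then I take C7-C1 and the atoms around it. The two members are about the same in the share of its change in bond order that C7-C1 has made, the charge on C7, the charge on C8 and the charge on O4, all at the transition state. That leaves the other new bond, C8-O4. The share of its change in bond order that C8-O4 has made at the transition state of the 2-furyl member, 42%, is larger than that at the transition state of the fluoro member, 34%. I place the saddle point on the path next: the transition state is central in both members.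

I go on to the end of the step, the closed ring. There, the reaction energy in electronic energy between the separate, relaxed molecules of the two sides at ωB97M-V/def2-TZVP//B3LYP-D3(BJ)/def2-SVP in the gas phase for the 2-furyl member, -32.8 kcal/mol, and that for the fluoro member, -33.4 kcal/mol, are about the same. One check remains. The barrier in electronic energy above the separated molecules at B3LYP-D3(BJ)/def2-SVP in the gas phase for the fluoro member, 16.1 kcal/mol, is higher than that for the 2-furyl member, 14.4 kcal/mol.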